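`C[C:8]([CH3:4])=[C:3](C)[CH-:2][N+:5]#[C:7]C#N`

One group separates the two structures: the substituent on C7 is a cyano group in `CC(C)=C(C)[CH-][N+]#CC#N` and a cyclopropyl group in `CC(C)=C(C)[CH-][N+]#CC1CC1`. The rest of the two molecules is drawn alike. The cyano group is a carbon triply bonded to a nitrogen; the cyclopropyl group is a ring of three carbons.

Before asking what that change does, a sceptic wants to see what the molecule itself does, and the labelled reaction of the cyano member shows it: `C[C:8]([CH3:4])=[C:3](C)[CH-:2][N+:5]#[C:7]C#N>>C[C:8](=[CH2:4])/[C:3](C)=[CH:2]\[N:5]=[CH:7]\C#N`. H4 leaves C4 and lands on C7: H4-C7 forms and H4-C4 breaks. The chain between those two carbons runs through C8, C3, C2 and N5. Along it, C4-C8 rises to a double bond, C3-C2 rises to a double bond, C8-C3 drops to a single bond and N5-C7 drops to a double bond. The varied group stands on C7, an atom that gains a bond. It does not stand on the carbon that gives up the hydrogen.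

What has to be known, then? Does a change on C7 reach the barrier at all, and in which direction? Does it reach the transition state as well? And where does the step end in each member?

Energies need a convention: energies are given in electronic energy at ωB97M-V/def2-TZVP//B3LYP-D3(BJ)/def2-SVP in the gas phase and a barrier is counted from the reactant at its lowest located minimum, unless something else is named. Now the barrier, the plainest thing to ask about, and in the calculation from the cyano member to the cyclopropyl member the barrier in electronic energy above the reactant at its lowest located minimum at ωB97M-V/def2-TZVP//B3LYP-D3(BJ)/def2-SVP in the gas phase goes down by 2.4 kcal/mol, from 16.6 kcal/mol to 14.2 kcal/mol.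

A pair of barriers alone leaves the saddle points unseen, and those have to be looked at one by one. For the bonds and atoms there, bond orders are Wiberg bond orders in the IAO basis and charges are IAO charges, at B3LYP-D3(BJ)/def2-SVP. The group stands on C7. The bond to ask about now is H4-C7, and beside it H4-C4. How do these two stand to each other in each member? H4-C4 and H4-C7 are about equally far along at the transition state of the cyano member, and H4-C4 and H4-C7 are about equally far along at the transition state of the cyclopropyl member. And where on the path does the saddle point lie? In the calculation, the transition state is central in both members.

Setting the two members side by side, the two members are about the same in the share of its change in bond order that H4-C7 has made, the share of its change in bond order that H4-C4 has made, the charge on H4 and the charge on C4, all at the transition state. What of the atom that carries the group? The charge on C7 at the transition state of the cyclopropyl member, 0.02 e, is more positive than that at the transition state of the cyano member, -0.03 e.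

Where does the step end? The reaction energy in electronic energy between the reactant and the product, each at its lowest located minimum at ωB97M-V/def2-TZVP//B3LYP-D3(BJ)/def2-SVP in the gas phase for the cyclopropyl member, -26.7 kcal/mol, is lower than that for the cyano member, -24.3 kcal/mol.

Does the ordering of the two barriers depend on the method? Here are the two barriers once more: the barrier in electronic energy above the reactant at its lowest located minimum at B3LYP-D3(BJ)/def2-SVP in the gas phase for the cyclopropyl member, 11.7 kcal/mol, is lower than that for the cyano member, 13.9 kcal/mol.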